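How much does the barrier of this step depend on the level of theory?

Let us look at the bonds that have to change in `C[N+:1]([B-:4](F)(F)[CH2:8][C:6](c1cccc(Cl)c1)=[CH2:3])=[CH2:5]>>C[N:1]([B:4](F)F)[CH2:5][CH2:3][C:6](c1cccc(Cl)c1)=[CH2:8]`: C3-C5 forms and C8-B4 breaks. Read the left side slowly. B4 carries two fluorines, and it is bonded to N1 and to the methylene carbon C8. C8 is attached to C6, which bears the chlorophenyl group and is drawn with a double bond to the terminal carbon C3. N1 carries a methyl group and a double bond to the methylene carbon C5, with a formal plus on N1 and a formal minus on B4. On the right side both formal charges are gone. C6-C8 rises to a double bond, while C3-C6 and N1-C5 each drop to a single bond. The step drawn here, read from left to right, is a transfer of the allyl group from boron to the imine carbon within the adduct of an allylborane with an imine, over a ring of six, giving an aminoborane. At the saddle point the reacting atoms form a ring of six atoms, in a boat shape.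

That saddle point and the minima on both sides were optimised at B3LYP-D3(BJ)/def2-SVP. Each other level is a single point on those geometries. Your question now comes in two parts. What does each other level do to the barrier, in which direction and by how much? And what barrier stands at each level?

What follows is electronic energy at B3LYP-D3(BJ)/def2-SVP in the gas phase, with each barrier counted from the reactant at its lowest located minimum, wherever nothing else is named. Begin with the level that differs in both functional and basis set. Going from B3LYP-D3(BJ)/def2-SVP to M06-2X/def2-TZVP//B3LYP-D3(BJ)/def2-SVP, in electronic energy in the gas phase, raises the barrier, counted from the reactant at its lowest located minimum, by 3.9 kcal/mol. Now take the level that has the same basis set and another functional. Going from B3LYP-D3(BJ)/def2-SVP to PBE0-D3(BJ)/def2-SVP//B3LYP-D3(BJ)/def2-SVP, in electronic energy in the gas phase, lowers the barrier, counted from the reactant at its lowest located minimum, by 1.5 kcal/mol.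

And the barriers themselves? On the geometries optimised at B3LYP-D3(BJ)/def2-SVP, the saddle point's and those of the minima on both sides, the barrier in electronic energy above the reactant at its lowest located minimum in the gas phase comes to 12.5 kcal/mol at B3LYP-D3(BJ)/def2-SVP, 16.4 kcal/mol at M06-2X/def2-TZVP and 11.0 kcal/mol at PBE0-D3(BJ)/def2-SVP.

What about the two ends of the step? The calculation gives a -24.8 kcal/mol reaction energy at B3LYP-D3(BJ)/def2-SVP in the gas phase, in electronic energy, between the reactant and the product, each at its lowest located minimum. Next comes a -24.5 kcal/mol reaction energy at M06-2X/def2-TZVP//B3LYP-D3(BJ)/def2-SVP in the gas phase, in electronic energy, between the reactant and the product, each at its lowest located minimum. Then stands a -25.9 kcal/mol reaction energy at PBE0-D3(BJ)/def2-SVP//B3LYP-D3(BJ)/def2-SVP in the gas phase, in electronic energy, between the reactant and the product, each at its lowest located minimum.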